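At the saddle point of `[N-:3]=[N+:7]=[O:2].COC(=O)C[C:6]#[CH:5]>>COC(=O)C[c:6]1[o:2][n:7][n:3][cH:5]1`, the reacting atoms form a ring of five atoms: O2, N7, N3, C5 and C6.

As drawn, from left to right, this step is a 1,3-dipolar cycloaddition of nitrous oxide to an alkyne.

What does the drawing show? In the chain on the left, N7 stands between N3 and O2, with a negative formal charge on N3 and a positive one on N7. In the alkyne, C5 carries the hydrogen, and C6 carries the methylene group that leads to the ester group. Two bonds form, O2-C6 and N3-C5. O2-N7 drops to a single bond, and C5-C6 drops from a triple to a double bond inside the new ring. The product carries neither formal charge.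

How high is the barrier to closing this ring, and how far does its number differ from level to level? The saddle point and the minima on both sides were optimised at B3LYP-D3(BJ)/def2-SVP, and every other level is a single point on those structures. The setting, unless another is named: electronic energy, B3LYP-D3(BJ)/def2-SVP, the gas phase, with a barrier measured from the separated molecules.

What does each other level do to the barrier on those structures? One level keeps the basis set of the geometry's own level. Going from B3LYP-D3(BJ)/def2-SVP to B3LYP/def2-SVP//B3LYP-D3(BJ)/def2-SVP, in electronic energy in the gas phase, raises the barrier, counted from the separated molecules, by 3.9 kcal/mol. Two levels remain, each with a functional and a basis set of its own. Then, going from B3LYP-D3(BJ)/def2-SVP to M06-2X/def2-TZVP//B3LYP-D3(BJ)/def2-SVP, in electronic energy in the gas phase, raises the barrier, counted from the separated molecules, by 8.7 kcal/mol. And the remaining step: going from B3LYP-D3(BJ)/def2-SVP to ωB97X-D/def2-TZVP//B3LYP-D3(BJ)/def2-SVP, in electronic energy in the gas phase, raises the barrier, counted from the separated molecules, by 8.1 kcal/mol.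

What, then, is the barrier itself at each of the four levels? For the saddle point of this ring closure, the calculation starts from a barrier that comes to 22.6 kcal/mol above the separated molecules, in electronic energy at B3LYP-D3(BJ)/def2-SVP in the gas phase. Next comes a barrier that comes to 26.5 kcal/mol above the separated molecules, in electronic energy at B3LYP/def2-SVP//B3LYP-D3(BJ)/def2-SVP in the gas phase. The third entry is a barrier that comes to 31.3 kcal/mol above the separated molecules, in electronic energy at M06-2X/def2-TZVP//B3LYP-D3(BJ)/def2-SVP in the gas phase. The remaining level has a barrier that comes to 30.7 kcal/mol above the separated molecules, in electronic energy at ωB97X-D/def2-TZVP//B3LYP-D3(BJ)/def2-SVP in the gas phase.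

What energy lies between the two sides of the reaction, the open chain and alkyne on one side and the ring on the other? The optimised minima have a reaction energy that comes to -47.6 kcal/mol between the separate, relaxed molecules of the two sides, in electronic energy at B3LYP-D3(BJ)/def2-SVP in the gas phase. Next comes a reaction energy that comes to -43.7 kcal/mol between the separate, relaxed molecules of the two sides, in electronic energy at B3LYP/def2-SVP//B3LYP-D3(BJ)/def2-SVP in the gas phase. The third entry is a reaction energy that comes to -44.6 kcal/mol between the separate, relaxed molecules of the two sides, in electronic energy at M06-2X/def2-TZVP//B3LYP-D3(BJ)/def2-SVP in the gas phase. The remaining level has a reaction energy that comes to -45.0 kcal/mol between the separate, relaxed molecules of the two sides, in electronic energy at ωB97X-D/def2-TZVP//B3LYP-D3(BJ)/def2-SVP in the gas phase.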